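`C[B:6](C)[O:5][C:9](C1CC1)=[CH2:8].[CH2:1]=[O:7]`

Two methyl groups sit on boron B6, a cyclopropyl group sits on the enolate carbon C9, and two hydrogens sit on each of the methylene carbons C8 and C1. The step as drawn is `C[B:6](C)[O:5][C:9](C1CC1)=[CH2:8].[CH2:1]=[O:7]>>C[B:6](C)[O:7][CH2:1][CH2:8][C:9](C1CC1)=[O:5]`. The step drawn here, read from left to right, is an aldol addition of a boron enolate to an aldehyde over a ring of six in which boron passes from the enolate's oxygen to the aldehyde's. The reactant side holds two molecules. In the enolate `[CH2:8]=[C:9]([O:5][B:6](C)C)C1CC1`, O5 links B6 to C9, and a double bond joins C9 to C8. Its partner is formaldehyde, `[CH2:1]=[O:7]`, in which C1 and O7 share a double bond. The product side holds one molecule, `C[B:6](C)[O:7][CH2:1][CH2:8][C:9](=[O:5])C1CC1`: a ketone with O5 as the carbonyl oxygen on C9, and a chain running from C9 through C8 and C1 to O7, which is bonded to B6. Two bonds are new on the product side. C8-C1 forms between the methylene carbon of the enolate and the aldehyde carbon, and B6-O7 forms between boron and the aldehyde oxygen. One bond is gone: O5-B6 breaks. Among the bonds present on both sides, C9-O5 rises to a double bond, C8-C9 drops to a single bond, and O7-C1 drops to a single bond. Each reaction energy is the difference between the separate, relaxed molecules of the two sides: what the product side has, less what the reactant side has; the level is B3LYP-D3(BJ)/def2-SVP in the gas phase, for geometries and harmonic frequencies too; throughout this class two molecules become one. A correction of +4.8 kcal/mol leads from this step's reaction energy of -38.7 kcal/mol in electronic energy to -33.9 kcal/mol with zero-point energy. The correction is a change in zero-point energy, the energy that every vibration keeps even at absolute zero: one molecule made from two has more vibrations than the two had together. Whatever the class, over 22,029 computed steps in which two molecules become one, the largest with 28 non-hydrogen atoms, the corrections centre on a median of +4.5 kcal/mol, with four in five between +3.4 kcal/mol and +5.6 kcal/mol; without a class to go by, the estimate is the electronic reaction energy plus 4.5 kcal/mol, give or take 1.1 kcal/mol. That margin comes from the classes counted, most of them cycloadditions, and holds less often outside them. For the 54 steps counted in this class alone the correction has a median of +4.2 kcal/mol and spans +3.5 kcal/mol to +4.8 kcal/mol in four cases of five; the step told here stands at the upper end of that range. With the class known, add 4.2 kcal/mol to a further step's electronic reaction energy to get the one with zero-point energy, with a margin of 0.7 kcal/mol, that range's farthest reach from its median; the two margins come from how far the corrections scatter; the error of the level itself is in neither. Here the rule by the count of molecules yields -34.2 kcal/mol and the calculation -33.9 kcal/mol: a gap of 0.3 kcal/mol, inside that rule's margin of 1.1 kcal/mol. By the class's median, -38.7 kcal/mol plus 4.2 kcal/mol, the estimate for this step is -34.5 kcal/mol: a gap of 0.6 kcal/mol to the computed -33.9 kcal/mol, inside the class's margin of 0.7 kcal/mol; the nearer estimate is the coarser one.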